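Two bonds have to be made in `CC(C)/[CH:3]=[S+:6]/[O-:2].O=C(C(F)(F)F)[CH:4]=[CH2:7]>>CC(C)[C@H:3]1[S:6][O:2][CH2:7][C@@H:4]1C(=O)C(F)(F)F`: C3-C4 and O2-C7. No bond breaks as drawn. C3-S6 drops to a single bond, and C4-C7 drops to a single bond, while S6-O2 is drawn as a single bond on both sides of the arrow. As drawn, from left to right, this step is a 1,3-dipolar cycloaddition of a sulfine (a thiocarbonyl oxide) to an alkene.

In the sulfine, C3 carries one hydrogen and an isopropyl group and is double-bonded to S6. S6 bears the formal positive charge and is joined to O2, which bears the formal negative charge. In the alkene, C4 carries one hydrogen and the carbonyl carbon of a ketone whose other substituent is a trifluoromethyl group, and C7 is the methylene end. The new bonds pair the atoms in a definite way: C3, the carbon with the isopropyl group, is joined to C4, the carbon with the ketone, and O2 is joined to the methylene end C7. The drawn product `CC(C)[C@H:3]1[S:6][O:2][CH2:7][C@@H:4]1C(=O)C(F)(F)F` is a five-membered ring with sulfur and oxygen as neighbours. Going round it, the atoms run C3, S6, O2, C7, C4 and back to C3, so the isopropyl group and the ketone sit on neighbouring ring carbons, and C3 and C4 are both stereocentres. The formal charges of S6 and O2 are absent from this structure.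

The path is now followed from the reactant end to the product end. What follows is electronic energy at B3LYP-D3(BJ)/def2-SVP in the gas phase wherever nothing else is named, with each barrier counted from the complex of the two partners. By bond order is meant the Wiberg bond order in the IAO basis, by charge the IAO charge. Two distances are to be followed along it, from C3 to C4 and from O2 to C7. 27% into the stretch of the path in which the bonds change, the electronic energy at B3LYP-D3(BJ)/def2-SVP in the gas phase stands at 8.2 kcal/mol above the complex of the two partners; C3-C4 is 2.62 Å long (bond order 0.12), O2-C7 is 2.11 Å long (0.26).

Where does the transition state lie? The transition state lies at 44% of the stretch of the path in which the bonds change. Judged by how far the bond changes have come, the transition state is early. At the transition state C3, C4, O2, C7 and S6 form the ring of five atoms, in an exo shape, with the ketone's carbonyl group s-trans to the reacting C4-C7 double bond. How high is the barrier? The calculation gives a 10.7 kcal/mol barrier in electronic energy above the complex of the two partners at B3LYP-D3(BJ)/def2-SVP in the gas phase, placed beside an 18.8 kcal/mol barrier in electronic energy above the complex of the two partners at ωB97M-V/def2-TZVP//B3LYP-D3(BJ)/def2-SVP in the gas phase.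

Do the two new bonds change together or one after the other? Along the path the bonds change in one stage. O2-C7 is further along than C3-C4 at the transition state. O2-C7 reaches half of its change at 44% of the stretch of the path in which the bonds change, and C3-C4 reaches half of its change at 63% of that stretch.

The same two bonds, C3-C4 and O2-C7, are read at a second point. 97% into the stretch of the path in which the bonds change, the electronic energy at B3LYP-D3(BJ)/def2-SVP in the gas phase stands at 19.3 kcal/mol below the complex of the two partners; C3-C4 is 1.73 Å long (bond order 0.87), O2-C7 is 1.44 Å long (0.95). The point at 97% of that stretch is not the path's end: its energy stands 11.8 kcal/mol above the minimum at the product end of the path. The calculation finds a reaction energy in electronic energy between the minima at the two ends of the path at B3LYP-D3(BJ)/def2-SVP in the gas phase that comes to -31.1 kcal/mol. The def2-SVP basis is too small for the bonds of oxidised sulfur. With the geometries unchanged, a better level, ωB97M-V/def2-TZVP, gives this step a reaction energy of -26.6 kcal/mol.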